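`CC(=O)O[C:2]1=[C:9](Cl)[C:5](=[O:1])[C:8](=[O:10])[O:4]1>>CC(=O)O[C:2]([C:9](Cl)=[C:5]=[O:1])=[O:4].[C-:8]#[O+:10]`

`CC(=O)c1ccc([C:2]2=[C:9](Cl)[C:5](=[O:1])[C:8](=[O:10])[O:4]2)cc1>>CC(=O)c1ccc([C:2]([C:9](Cl)=[C:5]=[O:1])=[O:4])cc1.[C-:8]#[O+:10]`

One class holds both reactions shown: taken from left to right as drawn, either one is a loss of carbon monoxide from a furan-2,3-dione to an alpha-oxoketene.

Same core in both reactions: the left-hand side is a single molecule, a five-membered ring of four carbons and one oxygen, and the right-hand side is two molecules, an open-chain alpha-oxoketene and carbon monoxide. Ring atoms, for my own reference: O4 is bonded to C2 and C8, C2 is double-bonded to C9, C9 carries the chlorine and is bonded to C5, and C5 and C8 are bonded to each other, with O1 the carbonyl oxygen on C5 and O10 the carbonyl oxygen on C8. Two bonds break, the same two in each member: O4-C8 and C8-C5. That cuts C8 out of the ring, with O10 still on it. The right-hand side has no new pair of bonded atoms; what it has are new bond multiplicities. O4-C2 rises to a double bond, so C2 is now a carbonyl carbon with O4 as its oxygen. C5-C9 rises to a double bond, which gives the ketene unit of C9, C5 and O1. C9-C2 drops to a single bond. C8-O10, a double bond on the left, is the triple bond of carbon monoxide on the right.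

The one changed group is the substituent on C2. The acetoxy member has it attached through its single-bonded oxygen; the 4-acetylphenyl member has it attached through a phenyl ring carbon, with the acetyl at the para position, opposite that carbon. On each side of each reaction the group sits directly on C2, an atom whose bonds change, and O4 and C9 are its next neighbours along the chain.

The level B3LYP-D3(BJ)/def2-SVP and electronic energy are common to the four reaction energies; for both members the reaction energy is taken between the separate, relaxed molecules of the two sides, right-hand side less left-hand side; which member has the lower, that is the more negative, reaction energy is said only for differences above 1.0 kcal/mol; the same structures, those optimised in the gas phase, are used in both media.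

The acetoxy member has a reaction energy of 15.3 kcal/mol in the gas phase, the 4-acetylphenyl member one of 28.8 kcal/mol; the two differ by 13.5 kcal/mol, with the acetoxy member the lower.

In a conductor-like polarizable continuum model of toluene the acetoxy member shows a reaction energy of 15.8 kcal/mol, the 4-acetylphenyl member one of 29.8 kcal/mol; the acetoxy member's reaction energy is the lower of the two, by 14.0 kcal/mol.

Subtracting the acetoxy member's reaction energy from the 4-acetylphenyl member's gives the energy of a formal exchange: the 4-acetylphenyl member's reaction forwards, the acetoxy member's backwards.

The shifts from the gas phase to the conductor-like model of toluene are +0.5 kcal/mol (the acetoxy member) and +1.0 kcal/mol (the 4-acetylphenyl member); with its sign, the difference is +13.5 kcal/mol before and +14.0 kcal/mol after the change, 0.5 kcal/mol apart.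

For this class the count runs over 341 pairs, which draw on 235 reactions: 0.2 kcal/mol is the median size of a difference's change, 0.9 kcal/mol that of a reaction energy's shift; in eight pairs out of ten the change is 0.5 kcal/mol or less; of 196 pairs with a lower member in the gas phase, that member is still the lower in the conductor-like model of toluene in 190, the other one in none, and the call is too close in 6; this pair was itself counted.

Given a further pair from this class, the difference in the gas phase serves as the estimate in the conductor-like model of toluene, to within 0.5 kcal/mol eight times out of ten; of the 196 ranked pairs the ranking survives in 190; the 0.2 kcal/mol of a difference compares with 0.9 kcal/mol for a reaction energy on its own: at least double; what is measured is the change of medium, not the error of the continuum model.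

This pair: a change of 0.5 kcal/mol in the difference, within the 0.5 kcal/mol that covers eight pairs in ten; the acetoxy member stays the lower member, in the gas phase and in the conductor-like model of toluene.

How often such an estimate holds was counted on some computed cases of the class; for further cases it may hold less often.

B3LYP-D3(BJ)/def2-SVP puts the gas-phase reaction energies too high: on the same geometries ωB97M-V/def2-TZVP gives +8.8 kcal/mol for the acetoxy member and +20.1 kcal/mol for the 4-acetylphenyl member.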